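Let us put on the board what the forecaster could see, and what not. It had the two drawn structures, the list of bonds that change, the method and the medium. It had no energy, no length and no bond order. We start from the same place.

The reactant is `C/[C:1](O)=[C:6](/O)[CH:4](O)[CH:8]=O` and the product is `C[C:1](O)([CH:8]=O)/[C:6](O)=[CH:4]/O`. C1 bears a methyl group and a hydroxyl group and is doubly bonded to C6, which has a hydroxyl group of its own. C6 is joined to C4, and C4 bears a hydroxyl group and the formyl carbon C8. In the product the formyl group stands on C1. So C1-C8 forms and C4-C8 breaks. As drawn, C6-C1 drops to a single bond and C4-C6 rises to a double bond. The reacting atoms C1, C6, C4 and C8 make up a ring of four atoms at the transition state.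

Now the reasoning from the structures alone. The forecaster pictured the formyl carbon bridging the two ends of the three-carbon chain, with C6 as the hinge. It reasoned that the carbonyl carbon could take up electron density from the enol double bond while the departing bond gives density back. The methyl and hydroxyl groups on C1 and the hydroxyl group on C6 were thought to make C1 nucleophilic enough to attack the formyl carbon. The hydroxyl group on C4 should, to the forecaster, support the enol that develops there as the formyl group leaves. The forecaster judged reactant and product to be about equally stable, so it expected a saddle point in the middle of the path. The two changing bonds should then both be stretched, with the forming one expected to be the somewhat longer of the two. For the barrier, the forecaster argued that a neutral migration through a bridged arrangement would demand reorganisation of the pi system and some charge separation, with no solvent or catalyst expected to help.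

We turn to the computed geometry, and we take the new bond to begin with. The optimised saddle point has C1-C8 measuring 1.94 Å at the transition state, against C1-C8 measuring 1.53 Å at the product end of the path. The blind forecast of 2.20 Å for C1-C8 at the transition state came out 0.26 Å too long. The bond that the formyl group gives up starts with C4-C8 measuring 1.52 Å at the reactant end of the path, and the saddle point shows C4-C8 measuring 1.98 Å at the transition state. On this second distance, the forecast of 2.08 Å for C4-C8 came out 0.10 Å too long, which counts as a hit.

Next we ask how far the bonding has moved along, and here we need a convention: the bond orders are of Wiberg's kind, in the IAO basis and the charges are IAO charges, at B3LYP-D3(BJ)/def2-SVP. At the bridging carbon we find a C1-C8 bond order of 0.47 at the transition state and a C4-C8 bond order of 0.48. Along the hinge there are a C4-C6 bond order of 1.17 and a C6-C1 bond order of 1.15. In terms of progress, the two forming and breaking bonds have made 49% of their change in bond order on average. As for where the saddle point lies on the path, the blind forecast that the transition state would be central holds: the saddle point is central.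

The motion over the top belongs on the board as well. The saddle point has a single imaginary frequency of 836i cm-1. Within that mode, C1-C8 makes up 48% of the stretching of the two forming and breaking bonds in the imaginary mode, and C4-C8 makes up 52% of the stretching of the two forming and breaking bonds in the imaginary mode.

What remains is the energy. A word on how we count: barriers are counted from the minimum at the reactant end of the path; unless something else is named they are given in electronic energy, in the gas phase, at ωB97M-V/def2-TZVP//B3LYP-D3(BJ)/def2-SVP. Between the two ends the calculation gives a 0.8 kcal/mol reaction energy in electronic energy between the minima at the two ends of the path at ωB97M-V/def2-TZVP//B3LYP-D3(BJ)/def2-SVP in the gas phase. The climb to the ring of four atoms is a barrier in electronic energy above the minimum at the reactant end of the path at ωB97M-V/def2-TZVP//B3LYP-D3(BJ)/def2-SVP in the gas phase that comes to 54.9 kcal/mol. The blind forecast of 36.0 kcal/mol for the barrier in electronic energy above the minimum at the reactant end of the path at ωB97M-V/def2-TZVP//B3LYP-D3(BJ)/def2-SVP in the gas phase came out 18.9 kcal/mol too low.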